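The forecaster could see the structures and the bonds that change. It could see no number of the calculation: no energy, no length, no bond order. I start from the same place, with the step as drawn: `C=[C:2]([OH:3])[CH2:8][C:9](N)=O>>C=[C:2]=[CH2:8].N[C:9](=O)[OH:3]`.

I read the left side first. C2 carries the hydroxyl oxygen O3 and a double bond to a methylene end. C8 is a methylene carbon joined to C2 and C9. C9 carries an amino group and a carbonyl oxygen. The right side holds two molecules, `C=C=C` and `NC(=O)O`.

So what must happen? C9-O3 forms. C8-C9 breaks. C2-O3 breaks. C8-C2 rises to a double bond. O3 moves from C2 onto C9. I count the reacting atoms: C2, O3, C9 and C8 make a ring of four in the transition state.

Now the forecaster's road to a barrier. It reasoned that a four-centre shift would give poor orbital overlap. It argued that the oxygen would have to bridge two carbons while a sigma bond broke in the same plane. It expected the amino group on C9 to make that carbon less electrophilic and to slow the approach of O3. It also expected a cost from lost conjugation and from a twisted cumulene at the end. The forecaster concluded that all of this would push the barrier up.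

Then the lengths. The forecaster expected C2-O3 to be stretched from its normal enol value at the saddle. It reasoned that bond formation at the carbonyl carbon should run slightly ahead of the cleavage on the vinylic side, so C9-O3 should be the shorter of the two. The forecaster judged that the transition state would be central, with all three bonds partly changed and the saddle midway between reactant and products.

I note those commitments and go to the calculation, one question at a time.

How high is the climb? Barriers are counted from the minimum at the reactant end of the path; unless something else is named they are given in electronic energy, in the gas phase, at ωB97M-V/def2-TZVP//B3LYP-D3(BJ)/def2-SVP. The calculation gives a barrier of 91.7 kcal/mol in electronic energy above the minimum at the reactant end of the path at ωB97M-V/def2-TZVP//B3LYP-D3(BJ)/def2-SVP in the gas phase. The blind forecast of 58.0 kcal/mol for the barrier in electronic energy above the minimum at the reactant end of the path at ωB97M-V/def2-TZVP//B3LYP-D3(BJ)/def2-SVP in the gas phase came out 33.7 kcal/mol too low. For the whole step I write down a reaction energy in electronic energy between the minima at the two ends of the path at ωB97M-V/def2-TZVP//B3LYP-D3(BJ)/def2-SVP in the gas phase that comes to 24.1 kcal/mol.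

Next comes the geometry. I take the breaking bond C2-O3 to begin with. The optimised reactant has C2-O3 measuring 1.35 Å at the reactant end of the path. The saddle has C2-O3 measuring 1.86 Å at the transition state. The forecast of 1.90 Å for C2-O3 came out 0.04 Å too long, which counts as a hit.

Now the forming bond. The saddle point shows C9-O3 measuring 1.62 Å. The forecast of 1.80 Å for C9-O3 came out 0.18 Å too long. The far end of the path has C9-O3 measuring 1.36 Å at the product end of the path.

That leaves the carbon-carbon bond that breaks. I start from C8-C9 measuring 1.52 Å at the reactant end of the path. I then move to the saddle, with C8-C9 measuring 2.04 Å at the transition state.

What kind of saddle is this? It has a single imaginary frequency of 782i cm-1. I look at how that mode divides among the bonds. Of the stretching of the three forming and breaking bonds in the imaginary mode, C2-O3 makes up 42%. Of the stretching of the three forming and breaking bonds in the imaginary mode, C8-C9 makes up 34%. Of the stretching of the three forming and breaking bonds in the imaginary mode, C9-O3 makes up 24%. Along the path the bonds change in one stage. Along the path C9-O3 and C2-O3 change together.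

I need one more yardstick for the electrons. The bond orders are of Wiberg's kind, in the IAO basis and the charges are IAO charges, at B3LYP-D3(BJ)/def2-SVP. I check C8 for charge, with a charge of -0.31 e on C8 at the reactant end of the path and a charge of -0.44 e on C8 at the transition state. I check O3 the same way, with a charge of -0.48 e on O3 at the reactant end of the path and a charge of -0.51 e on O3 at the transition state.

How far have the bonds come at the saddle? For the new bond I find a bond order of 0.61 for C9-O3. The bond order of C8-C9 at the transition state, 0.39, and that of C2-O3, 0.41, are about the same. For C8-C2 I find a bond order of 1.37 for C8-C2 at the transition state. Now I turn these into progress. C9-O3 has made 60% of its change in bond order. C8-C9 has made 60% of its change in bond order. C2-O3 has made 63% of its change in bond order. The three forming and breaking bonds have made 61% of their change in bond order on average. Beside these stands a synchronicity of 0.98 at the transition state. The blind forecast that the transition state would be central does not hold: the transition state is late.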